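At the reactant end of the path stand two separate molecules, and a sceptic starts with what can be read off the drawing. The step as drawn is `C/[N+:5]([CH2-:3])=[CH:2]/[C:4](C)=O.C[C:1](C=O)=[CH2:6]>>C[N:5]1[CH2:3][C@@:1](C)(C=O)[CH2:6][C@H:2]1[C:4](C)=O`.

As drawn, from left to right, this step is a 1,3-dipolar cycloaddition of an azomethine ylide to an alkene.

Take the atoms one at a time. In `C/[N+:5]([CH2-:3])=[CH:2]/[C:4](C)=O`, N5 carries the positive charge and a methyl group. It holds C3, a methylene end with the negative charge, and it is double-bonded to C2. C2 bears one hydrogen and C4, the carbonyl carbon of an acetyl group. In `C[C:1](C=O)=[CH2:6]`, C1 carries a methyl group and a formyl group, and it is double-bonded to C6, a terminal methylene. The drawn product, `C[C:4](=O)[C@@H:2]1[CH2:6][C@:1](C)(C=O)[CH2:3][N:5]1C`, holds a five-membered ring with one nitrogen in it. Now count what the drawing demands: two bonds form, C2-C6 and C3-C1, and C6-C1 and C2-N5 each drop to a single bond. The path taken here passes through the exo transition state, with the formyl group as the reference.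

The drawing is silent on how high the path climbs and on what happens where. For that the calculation must be asked, and its terms come with it. What follows is electronic energy at B3LYP-D3(BJ)/def2-SVP in the gas phase, with each barrier counted from the complex of the two partners, wherever nothing else is named. The bond orders are of Wiberg's kind, in the IAO basis.

How far apart do C2 and C6 stand, and C3 and C1? 3% of the way along the stretch of the path in which the bonds change, the electronic energy at B3LYP-D3(BJ)/def2-SVP in the gas phase lies 2.7 kcal/mol above the complex of the two partners; C2-C6 measures 2.72 Å (bond order 0.09), C3-C1 measures 2.81 Å (0.06).

Where, then, does the transition state lie? The transition state lies at 42% of the stretch of the path in which the bonds change. And how high does that saddle point stand? The calculation gives a barrier of 7.7 kcal/mol above the complex of the two partners, in electronic energy at B3LYP-D3(BJ)/def2-SVP in the gas phase. A second pass over the same geometry returns a barrier of 9.6 kcal/mol above the complex of the two partners, in electronic energy at ωB97M-V/def2-TZVP//B3LYP-D3(BJ)/def2-SVP in the gas phase.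

How far have the two forming bonds come at that saddle point? The two forming bonds have made 31% of their change in bond order at the transition state, on average: by that measure (under 40% early, over 60% late) it is early; where it lies on the way, in per cent of the stretch, is another measure.

Do C2-C6 and C3-C1 change together, or one after the other? Along the path C2-C6 and C3-C1 change together. Each new bond can be checked on its own: C2-C6 reaches half of its change at 53% of the stretch of the path in which the bonds change, and C3-C1 reaches half of its change at 57% of that stretch. Along the path the bonds change in one stage.

Return now to the atoms C2, C6, C3 and C1: what do C2-C6 and C3-C1 measure on the far side of the transition state? 97% of the way along the stretch of the path in which the bonds change, the electronic energy at B3LYP-D3(BJ)/def2-SVP in the gas phase lies 26.2 kcal/mol below the complex of the two partners; C2-C6 measures 1.63 Å (bond order 0.92), C3-C1 measures 1.67 Å (0.88).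

Careful: at 97% of that stretch the path is not yet at its end: the energy there lies 8.5 kcal/mol above the minimum at the product end of the path. The step as a whole carries a -34.7 kcal/mol reaction energy between the minima at the two ends of the path, in electronic energy at B3LYP-D3(BJ)/def2-SVP in the gas phase. For steps of this kind the more reliable ωB97M-V/def2-TZVP puts the reaction energy about 9 kcal/mol lower than B3LYP-D3(BJ)/def2-SVP does, which would make it about -44 kcal/mol for this step.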